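Seeing `C[C:7](C)=[CH:6][CH2:5][S@:8](C)=[N:2]C(=O)C1CC1>>C[C:7](C)([CH:6]=[CH2:5])[N:2](C(=O)C1CC1)[S:8]C`, the forecaster reasoned that N2 should be ready to attack carbon.

As drawn, from left to right, this step is a [2,3] rearrangement of an allyl sulfilimine to an N-allyl sulfenamide.

I read the drawing for myself and commit to it. C5-S8 breaks. C7-N2 forms. C7-C6 drops to a single bond. C6-C5 rises to a double bond. N2-S8 drops to a single bond. N2 carries an acyl group, and that acyl group bears a ring of three carbons. C7 carries two methyl groups. S8 keeps its one methyl group. That is all the drawing gives me.

Now I follow the forecaster's reasoning step by step. It reasoned that the acyl group should lower the nucleophilicity of N2 somewhat. It reasoned that the tertiary C7 should keep the forming C7-N2 bond long at the transition state. It expected the two methyl groups to raise the barrier somewhat. It thought they would also help by stabilising positive character at C7. The forecaster argued that a weak carbon-sulfur bond would give way to a stronger carbon-nitrogen bond. It expected a thermally accessible barrier for that trade. It expected C5-S8 to be stretched past its normal length at the transition state, but it expected the bond to remain unsevered. The forecaster judged the progress of the two bonds comparable. It concluded that the transition state would be central.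

Now I turn to the calculation. The saddle point carries a single imaginary frequency of 150i cm-1. I have one saddle point to examine, and I take its sulfur side now. I start from a C5-S8 distance of 1.90 Å at the reactant end of the path and arrive at a C5-S8 distance of 2.39 Å at the transition state. The forecast of 2.30 Å for C5-S8 proved 0.09 Å too short, which counts as a hit.

Then the nitrogen side. Working back along the path, I start from a C7-N2 distance of 1.52 Å at the product end of the path and arrive at a C7-N2 distance of 2.48 Å at the transition state. The forecast of 2.15 Å for C7-N2 proved 0.33 Å too short.

Distances alone leave me short of a measure of progress. I need one now. Charges are IAO charges and bond orders are Wiberg bond orders in the IAO basis, at B3LYP-D3(BJ)/def2-SVP. I write down C7-N2 with a bond order of 0.18 at the transition state and C5-S8 with a bond order of 0.40. I convert those orders into progress. C7-N2 has made 18% of its change in bond order, and C5-S8 has made 51% of its change in bond order. The two bonds differ more in progress than the forecaster expected when it judged them comparable. The two forming and breaking bonds have made 34% of their change in bond order on average. The blind forecast that the transition state would be central does not hold: the transition state is early.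

Next I set the two bonds side by side. At the transition state, C5-S8 is further along than C7-N2. Along the path C5-S8 changes before C7-N2. The path runs in two stages through a single transition state, with no minimum between them.

I check the motion at the saddle point too. C7-N2 makes up 43% of the stretching of the two forming and breaking bonds in the imaginary mode, and C5-S8 makes up 57% of the stretching of the two forming and breaking bonds in the imaginary mode.

The allyl carbons come next. I note C6-C5 with a bond order of 1.41 at the transition state and C7-C6 with a bond order of 1.49.

Then I track charge on the two atoms of the breaking bond. On sulfur I note 0.83 e on S8 at the reactant end of the path and then 0.55 e on S8 at the transition state. At the methylene end I note -0.35 e on C5 at the reactant end of the path and then -0.26 e on C5 at the transition state.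

The structure is settled, so I move to energies. Unless something else is named, barriers are counted from the reactant at its lowest located minimum and given in electronic energy, in the gas phase, at ωB97M-V/def2-TZVP//B3LYP-D3(BJ)/def2-SVP. Across the whole step I take a reaction energy that comes to -11.0 kcal/mol between the reactant and the product, each at its lowest located minimum, in electronic energy at ωB97M-V/def2-TZVP//B3LYP-D3(BJ)/def2-SVP in the gas phase.

The continuum models come next. The barrier, counted from the reactant at its lowest located minimum, rises by 1.1 kcal/mol on the way from the gas phase into a conductor-like polarizable continuum model of toluene, at B3LYP-D3(BJ)/def2-SVP, in electronic energy. The barrier, counted from the reactant at its lowest located minimum, rises by 1.9 kcal/mol on the way from the gas phase into a conductor-like polarizable continuum model of acetonitrile, at B3LYP-D3(BJ)/def2-SVP, in electronic energy.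

Last comes the climb itself, method by method. Keeping the structures of the saddle point and of the minima on both sides as B3LYP-D3(BJ)/def2-SVP gave them, the barrier in electronic energy above the reactant at its lowest located minimum in the gas phase is 15.7 kcal/mol at B3LYP-D3(BJ)/def2-SVP, 19.3 kcal/mol at B3LYP-D3(BJ)/def2-TZVP, 23.4 kcal/mol at M06-2X/6-31G(d), 19.2 kcal/mol at PBE0-D3(BJ)/def2-SVP and 26.3 kcal/mol at ωB97M-V/def2-TZVP. The blind forecast of 22.0 kcal/mol for the barrier in electronic energy above the reactant at its lowest located minimum at ωB97M-V/def2-TZVP//B3LYP-D3(BJ)/def2-SVP in the gas phase proved 4.3 kcal/mol too low.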